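Start with the groups as the drawing shows them: `C[B:9](C)[CH2:7][C:6](CC#N)=[O:8]>>C[B:9](C)[O:8][C:6](CC#N)=[CH2:7]`. As drawn, from left to right, this step is a 1,3-shift of boron from carbon to oxygen in an alpha-boryl ketone.

What sits on boron? B9 carries two methyl groups and one carbon of the chain, C7, which gives it three bonds, all of them to carbon. And what sits next to boron? C7 is a methylene carbon: it bears two hydrogens and is bonded to B9 and to C6. C6 is the carbonyl carbon of the ketone. It holds O8 by a double bond and C7 by a single bond, and its third substituent is a cyanomethyl group, a methylene carbon that carries the cyano group. O8 has one neighbour, C6.

Read along the chain and you meet B9, C7, C6 and O8, with boron at one end and oxygen at the other. In the reactant, B9 and O8 share no bond. How many bonds change? Four, all among these four atoms. Which ones? B9-O8 forms. B9-C7 breaks. C7-C6 rises to a double bond. C6-O8 drops to a single bond.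

What stays as drawn? The two methyl groups remain on B9, the two hydrogens remain on C7, and the cyanomethyl group remains on C6. The cyano group takes part in none of the bond changes.

So what is new on the right-hand side? C7 is now a terminal methylene carbon, double-bonded to C6, and O8 now links C6 to the dimethylboryl group.

Counted from the reactant at its lowest located minimum; in this class one molecule passes through the saddle point; all at B3LYP-D3(BJ)/def2-SVP in the gas phase, the geometries and harmonic frequencies too. Vibrations keep half a quantum each even at absolute zero: the zero-point energy; its change on the way to the saddle point goes into the barrier. 14.9 kcal/mol in electronic energy, 14.6 kcal/mol with zero-point energy: a correction of -0.3 kcal/mol. Four in five of 59 counted reactions of the class show a correction from -2.0 kcal/mol to -0.1 kcal/mol, median -0.8 kcal/mol. Among these reactions a correction of -0.8 kcal/mol brought the electronic barrier to the one with zero-point energy, within a margin of 1.2 kcal/mol, in at least four cases in five. Here: 14.9 kcal/mol less 0.8 kcal/mol leaves 14.1 kcal/mol, against 14.6 kcal/mol computed: 0.5 kcal/mol apart, inside the margin.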